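Start with the drawing: in `O/[N:2]=[CH:7]\[C:3](=[O:1])[NH:5]O>>O[N:2]([CH:7]=[C:3]=[O:1])[NH:5]O` a hydroxy group sits on N2 and a second one on N5, N5 also carries one hydrogen, C7 carries one hydrogen, and C3 carries the carbonyl oxygen O1. Sorted by what happens to the bonds, this step stands with steps that start from one molecule, from a public data set, recomputed alike, in which likewise a nitrogen-nitrogen bond forms, a carbon-nitrogen bond breaks, a carbon-carbon single bond becomes a double bond and a carbon-nitrogen double bond becomes a single bond. In the steps of one class the same bonds change and the same ones share an atom; the members have at most 9 non-hydrogen atoms.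

The reactant `[O:1]=[C:3](/[CH:7]=[N:2]\O)[NH:5]O` is an oxime and a hydroxamic acid in one small molecule. The oxime end, N2 double-bonded to C7, is joined through C7 to the carbonyl carbon C3, and C3 holds the nitrogen N5. N2 and N5 are unbonded as drawn, and they stand at the two ends of the chain N2, C7, C3, N5. The step joins those two ends: N5-C3 breaks and N5-N2 forms, which hands the N5 unit from carbon to nitrogen. C7-N2 drops to a single bond and C3-C7 rises to a double bond. At the saddle point, four of the five labelled atoms form a ring and the other lies outside it. What is new in the product `[O:1]=[C:3]=[CH:7][N:2](O)[NH:5]O` is the nitrogen-nitrogen bond and a ketene end: C3 now bears C7 and O1, each by a double bond, and N2 now bears its hydroxy group, C7 and N5, each by a single bond.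

Counted from the minimum at the reactant end of the path: electronic energies, gas phase, geometries from B3LYP-D3(BJ)/def2-SVP throughout. The barrier of this step: 67.9 kcal/mol at B3LYP-D3(BJ)/def2-SVP; 70.6 kcal/mol at ωB97M-V/def2-TZVP; the move, +2.7 kcal/mol. In its class, 67 steps computed alike, the same change comes to +2.0 kcal/mol in the median and to between -0.9 kcal/mol and +4.8 kcal/mol in eight of ten: this step lies inside that span. The class's median move, +2.0 kcal/mol, is smaller than the allowance, so it is the allowance that counts; the barrier at ωB97M-V/def2-TZVP of a next step computed alike is estimated by its barrier at B3LYP-D3(BJ)/def2-SVP with the class's median added, give or take 2.9 kcal/mol: of the steps counted, eight of ten or more bear that out. This step's own barriers, 67.9 kcal/mol at B3LYP-D3(BJ)/def2-SVP and 70.6 kcal/mol at ωB97M-V/def2-TZVP, differ by 2.7 kcal/mol; once the median is added the distance is 0.7 kcal/mol (the sum: 69.9 kcal/mol): within the allowance. This step is itself among the 67 steps counted.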